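At the reactant end of the path every bond stands as drawn on the left of this reaction: `c1ccc([C:8]#[N+:2][S-:1])cc1.CO[C:9]#[C:5]C>>CO[c:9]1[c:8](-c2ccccc2)[n:2][s:1][c:5]1C`. The step drawn here, read from left to right, is a 1,3-dipolar cycloaddition of a nitrile sulfide to an alkyne. The nitrile sulfide `[S-:1][N+:2]#[C:8]c1ccccc1` carries a phenyl group on C8; C8 is joined to N2 by a triple bond, and N2 is joined to S1. Its formal charges are positive on N2 and negative on S1. The alkyne `C[C:5]#[C:9]OC` has its triple bond between C9 and C5, with a methoxy group on C9 and a methyl group on C5.

Nothing leaves in this step: every atom of the two reactants reappears in `CO[c:9]1[c:8](-c2ccccc2)[n:2][s:1][c:5]1C`, which carries no formal charges. That product holds a five-membered ring. Going round it one meets S1, N2, C8, C9 and C5, and C5 is joined back to S1. The phenyl group stays on C8, the methoxy group on C9 and the methyl group on C5. Reading the two sides against each other, two bonds form. C8-C9 forms between the carbon that bears the phenyl group and the carbon that bears the methoxy group. S1-C5 forms between the sulfur and the carbon that bears the methyl group, and it closes the ring. C8-N2 and C9-C5 stay in place as ring bonds, each drawn as a triple bond on the left. What the drawing leaves open is the path between these structures.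

The charges are IAO charges and the bond orders are of Wiberg's kind, in the IAO basis. Throughout, energies are given in electronic energy at B3LYP-D3(BJ)/def2-SVP in the gas phase and a barrier is counted from the complex of the two partners, unless something else is named.

Where does the transition state lie? The transition state lies at 20% of the stretch of the path in which the bonds change. The bonds to read there are C8-C9 and S1-C5: the point at 20% of the stretch of the path in which the bonds change has an electronic energy at B3LYP-D3(BJ)/def2-SVP in the gas phase of 17.7 kcal/mol above the complex of the two partners, with 2.30 Å for C8-C9 (bond order 0.22), 2.78 Å for S1-C5 (0.21).

How high is the barrier of this step? The step comes out with a barrier of 17.7 kcal/mol above the complex of the two partners, in electronic energy at B3LYP-D3(BJ)/def2-SVP in the gas phase. Beside it stands a barrier of 20.1 kcal/mol above the complex of the two partners, in electronic energy at ωB97M-V/def2-TZVP//B3LYP-D3(BJ)/def2-SVP in the gas phase.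

How far have the two forming bonds moved in bond order at the transition state? The two forming bonds have made 18% of their change in bond order at the transition state, on average: by that measure (under 40% early, over 60% late) it is early; where it lies on the way, in per cent of the stretch, is another measure.

The path has a single stage. Next on the path, C8-C9 and S1-C5 are again the bonds to read: the point at 77% of the stretch of the path in which the bonds change has an electronic energy at B3LYP-D3(BJ)/def2-SVP in the gas phase of 41.3 kcal/mol below the complex of the two partners, with 1.54 Å for C8-C9 (bond order 1.04), 2.12 Å for S1-C5 (0.94). The point at 77% of that stretch is not the path's end: its energy stands 34.1 kcal/mol above the minimum at the product end of the path. The calculation gives a reaction energy of -75.4 kcal/mol between the minima at the two ends of the path, in electronic energy at B3LYP-D3(BJ)/def2-SVP in the gas phase. This step's reaction energy is better taken from ωB97M-V/def2-TZVP, which on the same geometries gives -84.5 kcal/mol.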